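`CCC[NH2+:1][BH3-:7].C1CC1[N:9]=[CH2:4]>>CCC[NH:1][BH2:7].C1CC1[NH:9][CH3:4]`

`C1CC1[NH2+:1][BH3-:7].C1CC1[N:9]=[CH2:4]>>C1CC1[NH:1][BH2:7].C1CC1[NH:9][CH3:4]`

Read from left to right, both reactions drawn here are of one class: each is a transfer of two hydrogens from an amine borane to an imine.

Same in the propyl member and the cyclopropyl member: the imine, with C4 as a methylene end double-bonded to N9 and a cyclopropyl ring on N9. Same too is the core of the amine borane: N1 bonded to B7, drawn with a positive formal charge on N1 and a negative one on B7. N1 has two hydrogens, and H1 is the one that transfers. B7 has three, and H7 is the one that transfers. Bond changes, identical in both members: H1-N9 and H7-C4 form, H1-N1 and B7-H7 break, and C4-N9 drops to a single bond. Note the pairing: H1 goes from nitrogen to nitrogen, H7 from boron to carbon. The one group that differs is the third substituent on N1: a propyl group in the propyl member, a cyclopropyl ring in the cyclopropyl member. It sits directly on a reacting atom, N1, where a bond breaks. Products: the imine ends as a secondary amine in both, with the cyclopropyl ring and the former H1 on N9, and C4 a methyl group holding H7. The other product keeps the varied group on N1, with one hydrogen on N1, two on B7 and no formal charges drawn.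

Which barrier is the lower is said only for gaps over 1.0 kcal/mol; the level and the medium stay the same throughout: B3LYP-D3(BJ)/def2-SVP, in the gas phase; each structure is optimised at B3LYP-D3(BJ)/def2-SVP, and the harmonic frequencies are computed on it at the same level; both members' barriers are counted from the separated molecules; the free energies are for 298.15 K, each molecule taken as an ideal gas at 1 atm; from two separated molecules a barrier in free energy also counts the free motion that is lost when the two move as one at the saddle point, which the electronic energy leaves out.

The propyl member comes to a barrier of 6.4 kcal/mol in electronic energy, the cyclopropyl member to one of 5.6 kcal/mol: 0.8 kcal/mol apart, and so too close to call.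

The barriers in free energy are 17.1 kcal/mol for the propyl member and 15.5 kcal/mol for the cyclopropyl member; between the two lies a gap of 1.6 kcal/mol, the cyclopropyl member being the lower.

With the change of the kind of energy the propyl member's barrier moves by +10.7 kcal/mol and the cyclopropyl member's by +9.9 kcal/mol; the cyclopropyl member's barrier less the propyl member's makes a gap of -0.8 kcal/mol before the change and of -1.6 kcal/mol after, a move of 0.8 kcal/mol.

Taking the counted pairs of the class together, 77 pairs of 79 reactions, barriers move by 10.5 kcal/mol in the median, gaps by 0.6 kcal/mol, each taken without its sign; in eight of ten pairs the gap moves by 1.1 kcal/mol at most; where the gap is called in electronic energy, in 45 pairs, the order holds in free energy in 33, turns in none and is too close to call in 12; this pair is among those counted.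

For a further pair of this class, the gap in electronic energy carries over to free energy as it is, within 1.1 kcal/mol in eight cases of ten; a single barrier is another matter: its median move, 10.5 kcal/mol, is at least twice the gap's, 0.6 kcal/mol; none of these numbers says how accurate the harmonic treatment is.

For this pair the gap's move is 0.8 kcal/mol: within the 1.1 kcal/mol of eight in ten; and an order that cannot be called in electronic energy is called in free energy: the lower barrier is the cyclopropyl member's.

How often such an estimate holds was counted on some computed cases of the class; for further cases it may hold less often.

Outside that comparison, on the same geometries, the more reliable ωB97M-V/def2-TZVP gives electronic barriers of 15.1 kcal/mol for the propyl member and 13.2 kcal/mol for the cyclopropyl member. By those values the cyclopropyl member has the lower barrier.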